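For the bonds to be made and broken, start from the labels in this drawing: `CC(C)(C)[N:8]=[N+:7]=[N-:9].COC[CH:1]=[CH2:2]>>COC[C@H:1]1[N:9]=[N:7][N:8](C(C)(C)C)[CH2:2]1`. The step drawn here, read from left to right, is a 1,3-dipolar cycloaddition of an azide to an alkene.

The azide `CC(C)(C)[N:8]=[N+:7]=[N-:9]` is a chain of three nitrogens joined by two drawn double bonds. N8 carries the tert-butyl group. N7 is the middle nitrogen, with the formal plus charge. N9 is the unsubstituted end, with the formal minus charge. The alkene `[CH2:2]=[CH:1]COC` has its double bond at the end of the chain. C2 is the methylene end, with two hydrogens and nothing else beyond C1. C1 carries one hydrogen and a methoxymethyl group, in which a carbon links C1 to an ether oxygen, and that oxygen bears a methyl group.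

Two bonds form. N8-C2 joins the substituted end of the azide to the methylene end of the alkene. N9-C1 joins the unsubstituted end of the azide to the substituted carbon of the alkene. No bond breaks outright. N8-N7 drops to a single bond, and C2-C1 drops to a single bond. The tert-butyl group and the methoxymethyl group are carried along as they stand, and none of their own bonds is among those that change.

The two molecules end up as one, the product `COC[C@@H:1]1[CH2:2][N:8](C(C)(C)C)[N:7]=[N:9]1`, and what is new in it is a five-membered ring of C1, N9, N7, N8 and C2. N8 now bears the tert-butyl group, N7 and C2. C1 now bears its hydrogen, the methoxymethyl group, C2 and N9, and it is drawn as a stereocentre with one defined configuration. C2 is now a ring methylene. N7 and N9 are joined by a double bond as drawn, and the formal charges are gone.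

B3LYP-D3(BJ)/def2-SVP, gas phase, for energies, geometries and harmonic frequencies alike; in this class two molecules meet at the saddle point, and both barriers count from the separated molecules. Vibrations keep half a quantum each even at absolute zero: the zero-point energy; its change on the way to the saddle point goes into the barrier. The barrier goes from 14.3 kcal/mol in electronic energy to 15.6 kcal/mol with zero-point energy: by +1.3 kcal/mol. Over 470 counted reactions of the class: a median of +1.1 kcal/mol, +0.9 kcal/mol to +1.4 kcal/mol for four in five. Adding 1.1 kcal/mol to the electronic barrier of each of these reactions gave the one with zero-point energy to within 0.3 kcal/mol in at least four cases in five: the margin to keep. Here: 15.4 kcal/mol by the sum, 15.6 kcal/mol by the calculation: 0.2 kcal/mol apart, inside the margin.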